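I start at the reactant end, with the two partners as drawn. The reaction reads `O=C1CC[N+:4](=[CH2:3])[N-:5]1.c1coc([C:2]#[CH:8])n1>>O=C1CC[N:4]2[CH2:3][CH:8]=[C:2](c3ncco3)[N:5]12`. As drawn, from left to right, this step is a 1,3-dipolar cycloaddition of an azomethine imine to an alkyne.

I read the left partner, `O=C1CC[N+:4](=[CH2:3])[N-:5]1`, atom by atom. It is a five-membered ring with a carbonyl group. Two ring nitrogens stand next to each other. N4 carries the formal positive charge and N5 the formal negative one. N5 is also bonded to the carbonyl carbon. C3 is a methylene end outside the ring, double-bonded to N4. Now the right partner, `c1coc([C:2]#[CH:8])n1`. Its triple bond joins C2 and C8. C8 carries a hydrogen. C2 carries the oxazole ring, bonded through the ring carbon between oxygen and nitrogen.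

Then the other side, `O=C1CC[N:4]2[CH2:3][CH:8]=[C:2](c3ncco3)[N:5]12`. C3 is now bonded to C8, and N5 to C2. So C3-C8 forms and N5-C2 forms. C3-N4 drops to a single bond. C8-C2 ends as a double bond, and the oxazole ring stays on C2. The drawn product holds a second five-membered ring, fused to the old one. Its ring members are N4, C3, C8, C2 and N5.

That settles what must change. Now I follow the path from this end, and I fix my terms. Energies are given in electronic energy at B3LYP-D3(BJ)/def2-SVP in the gas phase and a barrier is counted from the complex of the two partners, unless something else is named. Charges are IAO charges and bond orders are Wiberg bond orders in the IAO basis.

I keep my eye on C3-C8 and N5-C2. 25% into the stretch of the path in which the bonds change, the electronic energy at B3LYP-D3(BJ)/def2-SVP in the gas phase stands at 12.5 kcal/mol above the complex of the two partners; C3-C8 is 2.15 Å long (bond order 0.33), N5-C2 is 2.57 Å long (0.14).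

Where does the transition state lie? The transition state comes at 28% of the stretch of the path in which the bonds change. How far have the forming bonds moved at that spot? The two forming bonds have made 26% of their change in bond order at the transition state, on average: by that measure (under 40% early, over 60% late) it is early; where it lies on the way, in per cent of the stretch, is another measure. How high is the saddle point? The calculation finds a 12.6 kcal/mol barrier at B3LYP-D3(BJ)/def2-SVP in the gas phase, in electronic energy, above the complex of the two partners. Beside it stands a 16.7 kcal/mol barrier at ωB97M-V/def2-TZVP//B3LYP-D3(BJ)/def2-SVP in the gas phase, in electronic energy, above the complex of the two partners.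

Which of the two new bonds has come further there? C3-C8 is further along than N5-C2 at the transition state. And do the bonds change together or one after the other? Along the path N5-C2 lags behind C3-C8. C3-C8 is half changed at 34% of the stretch of the path in which the bonds change, and N5-C2 is half changed at 70% of that stretch. The path has a single stage.

Now C3-C8 and N5-C2 once more. 99% into the stretch of the path in which the bonds change, the electronic energy at B3LYP-D3(BJ)/def2-SVP in the gas phase stands at 32.6 kcal/mol below the complex of the two partners; C3-C8 is 1.53 Å long (bond order 1.00), N5-C2 is 1.50 Å long (0.97). The path goes on beyond the point at 99% of that stretch: the energy there is still 18.0 kcal/mol above the minimum at the product end of the path. Overall, the step has a -50.6 kcal/mol reaction energy at B3LYP-D3(BJ)/def2-SVP in the gas phase, in electronic energy, between the minima at the two ends of the path.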